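Which bonds does the step below make, which bonds change, and where does the step stand among others of its class? In `O=c1o[cH:3][cH:1][cH:6][c:4]1F.FC(F)(F)c1ccc([C:7]#[CH:8])cc1>>O=C1O[C@@H:3]2[CH:1]=[CH:6][C@@:4]1(F)[C:7](c1ccc(C(F)(F)F)cc1)=[CH:8]2`, a fluorine sits on C4 next to the lactone carbonyl carbon, the ring oxygen sits on C3, C1 and C6 each carry a hydrogen, and on the alkyne an aryl ring sits on C7 while C8 carries a hydrogen.

As drawn, from left to right, this step is a Diels-Alder reaction of a 2-pyrone with an alkyne.

The pyrone is a six-membered unsaturated lactone; with its ring written in alternating bonds, C1-C3 and C4-C6 are double bonds and C1-C6 is a single bond. The alkyne is terminal, and its benzene ring bears a trifluoromethyl group across the ring from C7. Two bonds form: C4-C7 joins the fluorine-bearing carbon to the aryl-bearing alkyne carbon, and C3-C8 joins the oxygen-bearing carbon to the terminal alkyne carbon. C1-C3 drops to a single bond and C4-C6 drops to a single bond, while C1-C6 rises to a double bond. C7-C8, a triple bond in the alkyne, is a double bond in the product. The product is a bridged bicyclic lactone with C3 and C4 as bridgeheads. Three two-atom bridges join them: the ring oxygen with the carbonyl carbon, C1 with C6, and C8 with C7. Both bridgeheads are stereocentres, with the configuration as drawn; C3 bears a hydrogen and C4 bears the fluorine.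

Electronic energies in the gas phase are used throughout; the geometries come from B3LYP-D3(BJ)/def2-SVP and stay the same at both levels; a reaction energy is the difference between the separate, relaxed molecules of the two sides. The reaction energy of this step is -34.4 kcal/mol at M06-2X/def2-TZVP, -39.6 kcal/mol at ωB97M-V/def2-TZVP; that is a shift of -5.2 kcal/mol. In this class, with 389 steps counted, the median shift is -4.9 kcal/mol and eight of ten fall between -5.9 kcal/mol and -4.3 kcal/mol; among those counted, this step lies inside that span. Given a further step of the class, take 4.9 kcal/mol off the value at M06-2X/def2-TZVP, and the result estimates its reaction energy at ωB97M-V/def2-TZVP, allowing 1.0 kcal/mol, that span's farthest reach from its median; that margin is on the change of level alone. This step by the rule: -34.4 kcal/mol less 4.9 kcal/mol comes to -39.3 kcal/mol; the calculation at ωB97M-V/def2-TZVP has -39.6 kcal/mol; 0.3 kcal/mol apart, inside the margin.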